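What can be said about the barrier of a rearrangement like this one before anything is computed for the molecule itself? Start with the drawings. The reactant is `[H]/N=[C:4]1\[C:1](=C)N[CH:2]=[C:7]1C`: a five-membered ring that holds one nitrogen, with an imine carbon C4, an exocyclic methylene group on C1, and a double bond between C2 and C7, where C7 carries a methyl group. The product is `C=[C:1]1N[CH:2]1[C:7](C)=[C:4]=N`. Here C1 and C2 sit with the ring nitrogen in a three-membered ring, and C4 has left the ring and hangs on C7 as the middle of a cumulated chain that runs on to nitrogen.

Reading one drawing against the other gives the bond changes. C1-C2 forms. C4-C1 breaks. C4-C7 rises to a double bond, and C7-C2 drops to a single bond. The four reacting atoms C1, C2, C7 and C4 make up a ring of four atoms at the transition state. So the five-membered ring contracts, and the imine carbon is pushed out of it.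

How high is the climb for this molecule? For what comes next, the level is ωB97M-V/def2-TZVP//B3LYP-D3(BJ)/def2-SVP in the gas phase and the energies are given in electronic energy, unless something else is named; a barrier is counted from the minimum at the reactant end of the path. The path through the four-atom ring has a 97.2 kcal/mol barrier in electronic energy above the minimum at the reactant end of the path at ωB97M-V/def2-TZVP//B3LYP-D3(BJ)/def2-SVP in the gas phase. Where does the product end up relative to the start? The calculation finds a reaction energy of 51.4 kcal/mol in electronic energy between the minima at the two ends of the path at ωB97M-V/def2-TZVP//B3LYP-D3(BJ)/def2-SVP in the gas phase. On the position along the path, the saddle point is central.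

Now back to the opening question. One way to get a number in advance is to look at relatives with the same bond changes. What do these relatives share?

What makes these reactions one class: C1-C2 forms, C4-C1 breaks, and C4-C7 and C7-C2 change their bond order; one reactant molecule; the RGD1 data set, computed anew at B3LYP-D3(BJ)/def2-SVP. Nothing else is shared by rule. The numbers of the class are counted over 55 of the reactions of this class from the RGD1 data set that we have computed anew, each with a path of our own that joins its two ends.

Counted over that set, the anchor is a median barrier of the class of 66.0 kcal/mol in electronic energy above the minimum at the reactant end of the path. The same set has a median reaction energy of the class of 6.2 kcal/mol in electronic energy. How good is such a median as a forecast for one of its own? Tested within the set, it comes with a mean absolute error of 13.1 kcal/mol for the card's own estimate of the barrier in electronic energy (the median of the other members), each member left out in turn, and for 7% of the members the left-out estimate lies within two kcal/mol of the calculated barrier. What does it say for the ring contraction at hand? Here the class card's estimate of 65.7 kcal/mol for the barrier in electronic energy above the minimum at the reactant end of the path at ωB97M-V/def2-TZVP//B3LYP-D3(BJ)/def2-SVP in the gas phase, made without this reaction, came out 31.5 kcal/mol too low.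

The same approach can be tried on the geometry of the saddle point. How long are the two bonds there among the relatives? The forming bond spans from a 10th-percentile C1-C2 length of 1.73 Å at the transition states of the class to a 90th-percentile C1-C2 length of 2.38 Å, and the breaking bond reaches a 90th-percentile C4-C1 length of 2.33 Å. For the forming bond of this molecule, the class card's estimate of 1.98 Å for C1-C2 at the transition state, made without this reaction, came out 0.28 Å too long. For the breaking bond, the class card's estimate of 1.94 Å for C4-C1 at the transition state, made without this reaction, came out 0.08 Å too short. In the optimised saddle point itself, C4-C1 at the transition state, 2.02 Å, is longer than C1-C2, 1.70 Å.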